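The ring of atoms in which the bonds change can be counted off the reaction as drawn, `CS[C:3](=[S:1])[O:2][C@@H:6](C)[CH2:9]C#N>>CS[C:3]([SH:1])=[O:2].C/[CH:6]=[CH:9]/C#N`: at the saddle point it holds six atoms, H9, S1, C3, O2, C6 and C9, and all six of its links are bonds that change. The step drawn here, read from left to right, is a Chugaev elimination.

The reactant, `CS[C:3](=[S:1])[O:2][C@@H:6](C)[CH2:9]C#N`, is an uncharged xanthate. C3 is the carbon of the xanthate group: it carries a methylthio group, a double bond to the sulfur S1 and a single bond to the oxygen O2. O2 is joined to C6, a stereocentre that bears one hydrogen and a methyl group. C6 is joined to C9, a methylene carbon that bears the hydrogen H9, a second hydrogen and the cyano group. Along the chain, S1 and H9 are five bonds apart.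

The sulfur S1 takes up H9 from C9: H9-S1 forms and H9-C9 breaks. C6-O2 breaks as well, and that cut divides the reactant into two molecules. Three further bonds change their order: C9-C6 rises to a double bond, O2-C3 rises to a double bond, and C3-S1 drops to a single bond.

The two products are `CS[C:3](=[O:2])[SH:1]` and `C/[CH:6]=[CH:9]/C#N`. In the sulfur product, C3 now bears a thiol group made of S1 and the former H9, and the methylthio group has stayed in place. In the nitrile, C6 and C9 each bear one hydrogen, with the methyl group on C6 and the cyano group on C9 drawn trans across the new double bond. The stereocentre at C6 is gone.

Both barriers count from the reactant at its lowest located minimum, at B3LYP-D3(BJ)/def2-SVP in the gas phase, with geometries and harmonic frequencies of that level; in this class one molecule passes through the saddle point. Zero-point energy is what a molecule's vibrations keep at absolute zero; a barrier takes in its change from starting point to saddle point. In electronic energy 36.0 kcal/mol, with zero-point energy 31.0 kcal/mol: this reaction's correction comes to -5.0 kcal/mol. In the 109 reactions counted for this class the median correction is -4.5 kcal/mol, four in five from -5.2 kcal/mol to -3.6 kcal/mol. Among these reactions a correction of -4.5 kcal/mol brought the electronic barrier to the one with zero-point energy, within a margin of 0.9 kcal/mol, in at least four cases in five. What the median correction gives here, 31.5 kcal/mol, misses the computed 31.0 kcal/mol by 0.5 kcal/mol: inside the margin.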